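Let us begin at the reactant end of the path, before any bond has started to change, with the step as drawn: `COc1ccc([C:7]2=[CH:1][C@H:5]([SiH3:3])[CH:2]=[CH:6]2)cc1>>COc1ccc([C:7]2=[CH:6][C@@H:2]([SiH3:3])[CH:5]=[CH:1]2)cc1`. The step drawn here, read from left to right, is a [1,5]-sigmatropic shift of a silyl group around a cyclopentadiene ring. What do you have in front of you at that end? Take the five-membered carbon ring and walk around it: C5, C1, C7, C6, C2, and back to C5. C5 is the saturated ring carbon. It carries one hydrogen and the silyl group, whose silicon is Si3, and it is bonded to the ring carbons C1 and C2. The two double bonds of the ring are C7-C1 and C2-C6, and C6-C7 is the single bond between them on the side away from C5.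

What stands on the ring besides the silyl group? C7 carries the aryl group, a phenyl ring with a methoxy group para to the point of attachment. C1, C6 and C2 each carry one hydrogen. So the aryl group stands two ring bonds away from C5, on a carbon bonded to neither C5 nor C2.

Where does the silicon go? It starts on C5 and ends on C2, the neighbouring ring carbon. Si3-C2 forms and Si3-C5 breaks: one new bond to silicon, one bond to silicon lost, and the silyl group stays in one piece throughout.

And what do the ring bonds do? C5-C1 rises to a double bond, and C6-C7 rises to a double bond. C2-C6 drops to a single bond, and C7-C1 drops to a single bond. The ring therefore again holds two double bonds, now C5-C1 and C6-C7.

What stays as it was? The aryl group stays on C7, C5 and C2 keep their hydrogens, and the bond between C5 and C2 is drawn single on both sides. In the product C2 is the saturated ring carbon, carrying its hydrogen and the silyl group, and the aryl group again stands two ring bonds away from it. Compare the two drawings atom by atom, and you find the same connectivity, with C5 and C2 exchanging roles, and C1 and C6 likewise.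

At B3LYP-D3(BJ)/def2-SVP in the gas phase: electronic energies, counted from the minimum at the reactant end of the path; a bond's progress is the share made of its change in Wiberg bond order between the path's two ends. The barrier comes to 14.6 kcal/mol, the reaction energy to +0.2 kcal/mol. At the saddle point Si3-C2 measures 2.16 Å (bond order 0.43) and Si3-C5 measures 2.16 Å (bond order 0.43). At the saddle point the two forming and breaking bonds have come 50% of their way on the mean; its class, 152 steps computed alike, has a median of 51%, with eight of ten from 49% to 54%: this step lies at the lower edge of that span, within a point of its end. Up to a reaction energy of +1.4 kcal/mol, their median, these steps make up the half with the lower reaction energies, with saddle points at a median of 50%; the other half at 52%: in this class the bonds have come less far at the saddle points of the steps with the lower reaction energies; this step is of the half with the lower reaction energies. Beside two other classes computed alike, from the most downhill on, each with its median reaction energy and the median of how far the bonds have come at its saddle points: a 1,3-dipolar cycloaddition of a diazo compound to an alkyne, 233 steps: -44.0 kcal/mol, 27%; a 1,3-dipolar cycloaddition of a sulfine (a thiocarbonyl oxide) to an alkene, 299 steps: -30.6 kcal/mol, 37%; this step's class, 152 steps: +1.4 kcal/mol, 51%. Eight of ten or more of the steps of this step's class keep within 3 points of its median; allow for as much on a next step of the class; less far the lower that next step's reaction energy. At the more reliable ωB97M-V/def2-TZVP the median reaction energy for the 1,3-dipolar cycloaddition of a sulfine to an alkene would be about -27 kcal/mol in place of -30.6 kcal/mol.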